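For the reaction `C1CC1[N+:3](=[CH2:9])[O-:6].O=C[CH:5]=[CH2:7]>>O=C[C@@H:5]1[O:6][N:3](C2CC2)[CH2:9][CH2:7]1` the forecaster thought of the electronic match between the two molecules first. The step drawn here, read from left to right, is a 1,3-dipolar cycloaddition of a nitrone to an alkene. Partner A is `[CH2:9]=[N+:3]([O-:6])C1CC1`, which bears N3, O6 and C9, and partner B is `[CH2:7]=[CH:5]C=O`, which bears C5 and C7. In partner A, C9 is double-bonded to N3, which carries the cyclopropyl ring and a positive formal charge, and O6 carries a negative formal charge. In partner B a double bond joins C5 to C7, and C5 carries the formyl group. Two bonds form, C9-C7 and O6-C5, and they close a ring of five atoms: N3, O6, C5, C7 and C9. C9-N3 drops to a single bond, and so does C7-C5.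

The forecaster pictured partner B as an electron-poor alkene. Its terminal carbon C7 should be the site that an electron-rich partner attacks. The aldehyde group should stay in conjugation with the alkene and should lower its accepting orbital. The forecaster mistook C9 for the nucleophilic end of the dipole, which in a nitrone is the oxygen. The cyclopropyl ring on N3 should push a little electron density into the nitrone and, on this mistaken premise, should enhance that character of C9. By the same mistake, O6 was thought to be the less nucleophilic end. C5 should be less electrophilic than C7, because the aldehyde group is conjugated with it. The forecaster concluded that C9-C7 should be the shorter of the two forming bonds at the transition state. The forecaster guessed a separate length for each of them. Both should stay long and remote from their final values. The transition state should therefore be early, with a geometry closer to the reactants than to the ring. The forecaster also guessed a figure for the barrier above the separated molecules, reasoning from the pairing of this dipole with an activated alkene.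

Take the carbon-carbon contact. The optimised saddle point has C9-C7 at 2.00 Å at the transition state, and the finished ring has C9-C7 at 1.54 Å at the product end of the path. The blind forecast of 2.18 Å for C9-C7 at the transition state is 0.18 Å longer than the calculated value.

The carbon-oxygen contact is the second distance. The saddle point has O6-C5 at 2.41 Å, and the finished ring has O6-C5 at 1.44 Å at the product end of the path. The blind forecast of 2.40 Å for O6-C5 at the transition state is 0.01 Å shorter than the calculated value and counts as a hit.

Lengths give one view of this structure and bond orders another: the bond orders are of Wiberg's kind, in the IAO basis and the charges are IAO charges, at B3LYP-D3(BJ)/def2-SVP. The forming bonds appear with C9-C7 with a bond order of 0.49 at the transition state and O6-C5 with a bond order of 0.22. Within the partners, the saddle point has C9-N3 with a bond order of 1.30, C7-C5 with a bond order of 1.45 and N3-O6 with a bond order of 1.29. How far have the forming bonds come? C9-C7 stands at 48% of its change in bond order, and O6-C5 stands at 22% of its change in bond order. The two forming bonds have made 35% of their change in bond order on average. The blind forecast that the transition state would be early holds: the transition state is early.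

Next comes the course of the step. The path has a single stage, and along the path C9-C7 changes before O6-C5. For the separate partners, the gap from the HOMO of partner B to the LUMO of partner A at B3LYP-D3(BJ)/def2-SVP, 6.4 eV, is larger than the gap from the HOMO of partner A to the LUMO of partner B at B3LYP-D3(BJ)/def2-SVP, 4.1 eV. Electrons move between them on the way up: partner A has given up 0.11 e of charge at the transition state.

The remaining question is the energy. Unless something else is named, an energy here is an electronic energy at ωB97M-V/def2-TZVP on geometries from B3LYP-D3(BJ)/def2-SVP in the gas phase and a barrier is counted from the separated molecules. For the whole step the calculation has a reaction energy that comes to -33.3 kcal/mol between the separate, relaxed molecules of the two sides, in electronic energy at ωB97M-V/def2-TZVP//B3LYP-D3(BJ)/def2-SVP in the gas phase. With the saddle point and the minima on both sides kept as optimised at B3LYP-D3(BJ)/def2-SVP, the barrier in electronic energy above the separated molecules in the gas phase comes to 4.1 kcal/mol at PBE0-D3(BJ)/def2-TZVP, 7.2 kcal/mol at ωB97X-D/6-311+G(d,p), 3.8 kcal/mol at ωB97X-D/def2-SVP and 8.3 kcal/mol at ωB97M-V/def2-TZVP. The blind forecast of 11.5 kcal/mol for the barrier in electronic energy above the separated molecules at ωB97M-V/def2-TZVP//B3LYP-D3(BJ)/def2-SVP in the gas phase lies 3.2 kcal/mol over the calculated value.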